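`C=C/[CH:1]=[N+:2](/C)[O-:8].CS(=O)(=O)[C:6](C)=[CH2:9]`

Let us put on the board what has to happen. Two bonds have to be made, C1-C6 and O8-C9, and nothing drawn in the two partners is cut outright. The bonds drawn double, C1-N2 and C6-C9, each drop to a single bond. Here is the step as drawn: `C=C/[CH:1]=[N+:2](/C)[O-:8].CS(=O)(=O)[C:6](C)=[CH2:9]>>C=C[C@H:1]1[N:2](C)[O:8][CH2:9][C@:6]1(C)S(C)(=O)=O`.

The step drawn here, read from left to right, is a 1,3-dipolar cycloaddition of a nitrone to an alkene.

Let us read the two partners slowly. In the nitrone, C1 carries one hydrogen and a vinyl group and is double-bonded to N2. N2 carries a methyl group and O8, with a formal positive charge on N2 and a formal negative charge on O8. In the alkene, C6 carries a methyl group and a methylsulfonyl group, and C9 is a methylene end. Now we read the other side of the arrow. The product holds a ring of five atoms, running C1, N2, O8, C9, C6 and back to C1. The vinyl group stays on C1, and C6 keeps both its methyl group and its methylsulfonyl group. The transition state that we follow has the endo shape, with the methylsulfonyl group as the reference group on the alkene.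

Two conventions go on the board now: energies are given in electronic energy at B3LYP-D3(BJ)/def2-SVP in the gas phase and a barrier is counted from the complex of the two partners, unless something else is named, and by bond order is meant the Wiberg bond order in the IAO basis.

We walk along the path from the reactant end. Let us keep our eyes on the pairs C1 with C6 and O8 with C9. In the calculation, at 24% of the stretch of the path in which the bonds change, the electronic energy at B3LYP-D3(BJ)/def2-SVP in the gas phase is 9.5 kcal/mol above the complex of the two partners, with C1-C6 at 2.69 Å (bond order 0.09), O8-C9 at 2.14 Å (0.21).

Where does the transition state lie? 53% of the stretch of the path in which the bonds change lies before the transition state. How far have the two forming bonds come there? At the transition state the two forming bonds stand, on average, at 45% of their change in bond order; under 40% counts as early and over 60% as late, so it is central; the per cent of the stretch measures something else, the place on the way. Along the path the bonds change in one stage. How high is the climb to that point? It comes out as a barrier that comes to 16.9 kcal/mol above the complex of the two partners, in electronic energy at B3LYP-D3(BJ)/def2-SVP in the gas phase. Beside it stands a barrier that comes to 17.8 kcal/mol above the complex of the two partners, in electronic energy at ωB97M-V/def2-TZVP//B3LYP-D3(BJ)/def2-SVP in the gas phase.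

We go on along the path and return to C1-C6 and O8-C9. The calculation now shows that at 73% of the stretch of the path in which the bonds change, the electronic energy at B3LYP-D3(BJ)/def2-SVP in the gas phase is 11.9 kcal/mol above the complex of the two partners, with C1-C6 at 2.12 Å (bond order 0.56), O8-C9 at 1.54 Å (0.83). At 73% of that stretch the path is not yet at its end: the energy there lies 20.8 kcal/mol above the minimum at the product end of the path. The calculation finds a reaction energy that comes to -8.9 kcal/mol between the minima at the two ends of the path, in electronic energy at B3LYP-D3(BJ)/def2-SVP in the gas phase.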